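What sits on the reacting atoms of `C=[C:6]1[O:4][C:7](=O)[C@:1]1(C)C(F)F>>C=[C:6]=[O:4].C[C:1](C(F)F)=[C:7]=O`?

The step drawn here, read from left to right, is a [2+2] cycloreversion of a 4-alkylidene beta-lactone to two ketenes.

C1 is the stereocentre of the reactant and bears a methyl group and a difluoromethyl group. C6 bears a methylene group through an exocyclic double bond. C7 bears a carbonyl oxygen. O4 bears nothing beyond its two ring bonds.

How are these atoms linked? The reactant `C=[C:6]1[O:4][C:7](=O)[C@:1]1(C)C(F)F` holds a four-membered ring in which C1 is bonded to C6 and C7, and O4 is bonded to C6 and C7. C7 and O4 make up the ester link of the lactone.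

Which bonds change? C1-C6 breaks and C7-O4 breaks, in the same step. C1-C7 rises to a double bond, and O4-C6 rises to a double bond.

Where does each atom end up? One ketene, `C=[C:6]=[O:4]`, has O4 as its oxygen and C6 as its central carbon. The other, `C[C:1](=[C:7]=O)C(F)F`, has C7 as its central carbon and C1 as its disubstituted end.

The level is B3LYP-D3(BJ)/def2-SVP throughout, and the kind of energy is electronic; every structure stays as optimised in the gas phase; a solvent model changes the energy alone; barriers are heights above the reactant at its lowest located minimum.

This step has a barrier of 48.3 kcal/mol in the gas phase and one of 46.8 kcal/mol in a conductor-like polarizable continuum model of toluene; that makes a shift of -1.5 kcal/mol.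

Looking at all 55 counted steps of this class, a median shift of -2.5 kcal/mol is found, and a span of -3.6 kcal/mol to -1.5 kcal/mol for eight of ten; this step, itself counted, lies at the upper edge of that span.

Should a further step of the class come up, its barrier in the gas phase less 2.5 kcal/mol stands for the one in the conductor-like model of toluene, the margin being 1.1 kcal/mol, the farthest that the span runs from its median; such a margin leaves the continuum model's own error aside.

Taking this step as the case, 48.3 kcal/mol less 2.5 kcal/mol is 45.8 kcal/mol; the barrier computed in the conductor-like model of toluene is 46.8 kcal/mol; the gap, 1.0 kcal/mol, lies inside the margin; had nothing been taken off, 1.5 kcal/mol would lie between the two.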